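`CC(=O)O[C@@H]1C[C@@H:9]2[CH:3]=[CH:1][C@H:5]1[N:2]=[N:7]2`

An acetoxy group stands on the ring carbon bonded to C5, and a methylene group links that carbon to C9. The reaction as drawn is `CC(=O)O[C@@H]1C[C@@H:9]2[CH:3]=[CH:1][C@H:5]1[N:2]=[N:7]2>>CC(=O)O[C@@H]1C[CH:9]=[CH:3][CH:1]=[CH:5]1.[N:7]#[N:2]`. The step drawn here, read from left to right, is a retro-Diels-Alder loss of dinitrogen from the bicyclic adduct of an azine and an alkene.

The left side holds one molecule, with C5 and C9 as its two bridgeheads, each bearing one hydrogen. Three bridges of two atoms each join them. One bridge is N2 and N7, joined by a double bond, with N2 on C5 and N7 on C9. A second is C1 and C3, also joined by a double bond, with C1 on C5 and C3 on C9. The third is the acetoxy-bearing carbon and the methylene carbon. The right side holds two molecules: dinitrogen and a cyclohexadiene that bears the acetoxy group. The ring of the cyclohexadiene has six members. Gone on the product side are C9-N7 and N2-C5, the two bonds that tie the nitrogens to the bridgeheads. N7-N2 rises to a triple bond in dinitrogen. C9-C3 rises to a double bond, C5-C1 rises to a double bond, and C1-C3 drops to a single bond, which leaves C9, C3, C1 and C5 as the diene chain of the ring.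

Reaction energies are differences between the separate, relaxed molecules of the two sides; the energies are electronic, in the gas phase; both levels are run on one set of geometries, from B3LYP-D3(BJ)/def2-SVP. The reaction energy of this step is -35.7 kcal/mol at B3LYP-D3(BJ)/def2-SVP, -41.9 kcal/mol at B3LYP-D3(BJ)/def2-TZVP; the shift is -6.2 kcal/mol. In this class, with 538 steps counted, the median shift is -5.9 kcal/mol and eight of ten fall between -6.4 kcal/mol and -5.3 kcal/mol; this step, one of those counted, lies inside that span. As to a further step of the class, the reaction energy at B3LYP-D3(BJ)/def2-TZVP is estimated as the one at B3LYP-D3(BJ)/def2-SVP less 5.9 kcal/mol; the margin is 0.6 kcal/mol (how far the span above reaches from its median); such a margin covers the move from one level to the other and says nothing of the error left at the second. On this step: -35.7 kcal/mol less 5.9 kcal/mol gives -41.6 kcal/mol, against -41.9 kcal/mol at B3LYP-D3(BJ)/def2-TZVP; 0.3 kcal/mol apart, inside the margin.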